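I start at the reactant end of the path, with the structures. The step as drawn is `C1COC([C:6]#[N+:3][CH-:1]/[CH:8]=[CH:4]\[CH3:2])O1>>C1COC(/[CH:6]=[N:3]/[CH:1]=[CH:8]\[CH:4]=[CH2:2])O1`. As drawn, from left to right, this step is a [1,6] shift of hydrogen from a methyl group, cis to the dipole on the far carbon of the vinyl group, to the nitrile carbon of a C-vinyl nitrile ylide, giving a 2-azatriene.

I read the left side atom by atom. C2 is the methyl carbon, and it carries H2, the hydrogen I follow. C2 is joined to C4. C4 is double-bonded to C8. C8 is joined to C1. C1 carries the formal minus charge. N3, next to it, carries the formal plus charge. N3 is triply bonded to C6, the nitrile carbon. C6 holds no hydrogen on this side. A five-membered ring with two oxygen atoms hangs on the nitrile carbon, and the drawing leaves that ring untouched.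

Now the right side. The former H2 sits on C6. C6 is double-bonded to N3. Neither N3 nor C1 bears a formal charge here. C1 and C8 share a double bond, C4 and C2 share another, and C2 is now a methylene end.

So I count what the drawing demands. One bond forms: H2-C6. One bond breaks: H2-C2. C2-C4 rises to a double bond. C8-C1 rises to a double bond. C4-C8 drops to a single bond. The hydrogen passes from one end of the chain to the other.

I fix my terms now. The level is B3LYP-D3(BJ)/def2-SVP in the gas phase, the energies are given in electronic energy and a barrier is counted from the minimum at the reactant end of the path, unless something else is named. Charges are IAO charges and bond orders are Wiberg bond orders in the IAO basis.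

The computed path comes next, and I watch H2 between its two partners, C2 and C6. 6% of the way along the stretch of the path in which the bonds change, the electronic energy at B3LYP-D3(BJ)/def2-SVP in the gas phase lies 4.1 kcal/mol above the minimum at the reactant end of the path; H2-C6 measures 1.98 Å (bond order 0.06), H2-C2 measures 1.12 Å (0.88). The path has a single stage.

Where does the transition state lie? 56% of the stretch of the path in which the bonds change lies before the transition state. Early or late is judged here by the bond orders: on average the two forming and breaking bonds have come 44% of their way at the transition state (early under 40%, late over 60%), which makes it central; the place on the way, in per cent of the stretch, is a second measure.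

Now I look again at H2-C2 and H2-C6 on the computed path. 56% of the way along the stretch of the path in which the bonds change, the electronic energy at B3LYP-D3(BJ)/def2-SVP in the gas phase lies 10.9 kcal/mol above the minimum at the reactant end of the path; H2-C6 measures 1.40 Å (bond order 0.41), H2-C2 measures 1.31 Å (0.52). At 56% of that stretch the path is not yet at its end: the energy there lies 28.2 kcal/mol above the minimum at the product end of the path. The step carries a reaction energy of -17.3 kcal/mol at B3LYP-D3(BJ)/def2-SVP in the gas phase, in electronic energy, between the minima at the two ends of the path.

How high is the climb? The calculation gives a barrier of 10.9 kcal/mol at B3LYP-D3(BJ)/def2-SVP in the gas phase, in electronic energy, above the minimum at the reactant end of the path. Right beside it stands a barrier of 13.7 kcal/mol at ωB97M-V/def2-TZVP//B3LYP-D3(BJ)/def2-SVP in the gas phase, in electronic energy, above the minimum at the reactant end of the path.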